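Start with the drawing: `C[C:6](CC1CCCC1)([CH3:9])[N+:3](=[O:4])[O-:5]>>C[C:6](CC1CCCC1)=[CH2:9].[N:3](=[O:4])[OH:5]`. C6 carries the nitro group through N3, and it also carries two methyl groups and a methylene group. C9 is one of those two methyl groups, and H9 is one of its hydrogens. The methylene group links on to a saturated ring of five carbons. O5 is the nitro oxygen drawn with the negative charge.

The step drawn here, read from left to right, is a five-centre loss of nitrous acid from a nitroalkane.

What has to change? H9-O5 forms, H9-C9 breaks and C6-N3 breaks, and C9-C6 rises to a double bond. The atoms N3, O4, O5 and H9 leave as `O=NO`, and the alkene left behind is `C=C(C)CC1CCCC1`.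

That much is bookkeeping. What the drawing cannot tell is the height of the pass between the two ends, and a sceptic wants to know what "the barrier" is meant to be. Which energy is being counted, and from which zero? Does the number move when the vibrations enter?

Before any value, the terms: the level is ωB97M-V/def2-TZVP//B3LYP-D3(BJ)/def2-SVP in the gas phase, the energies are given in electronic energy and a barrier is counted from the reactant at its lowest located minimum, unless something else is named. This saddle point carries a barrier of 45.2 kcal/mol at ωB97M-V/def2-TZVP//B3LYP-D3(BJ)/def2-SVP in the gas phase, in electronic energy, above the reactant at its lowest located minimum.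

What changes once the vibrations count their zero-point share? The step then carries a barrier of 40.1 kcal/mol at ωB97M-V/def2-TZVP//B3LYP-D3(BJ)/def2-SVP in the gas phase, in electronic energy with zero-point energy, above the reactant at its lowest located minimum. Seen as a shift, at B3LYP-D3(BJ)/def2-SVP in the gas phase, electronic energy with zero-point energy in place of electronic energy lowers the barrier, counted from the reactant at its lowest located minimum, by 5.1 kcal/mol. Does the thermal energy matter as well? Enthalpy brings a barrier of 40.4 kcal/mol at ωB97M-V/def2-TZVP//B3LYP-D3(BJ)/def2-SVP in the gas phase, in enthalpy, above the reactant at its lowest located minimum. And with free energy? The harmonic treatment brings a barrier of 39.6 kcal/mol at ωB97M-V/def2-TZVP//B3LYP-D3(BJ)/def2-SVP in the gas phase, in free energy (harmonic, 1 atm), above the reactant at its lowest located minimum.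

How are the soft vibrations to be handled? The treatment of low modes after Grimme gives each vibration an entropy between that of a harmonic oscillator and that of a free rotor, closer to the rotor the softer the vibration, while zero-point energy and enthalpy stay harmonic. With that treatment the step carries a barrier of 39.6 kcal/mol at ωB97M-V/def2-TZVP//B3LYP-D3(BJ)/def2-SVP in the gas phase, in free energy (low modes after Grimme, 1 atm), above the reactant at its lowest located minimum.

What remains is the standard state, and the question of what a change of it does. The harmonic count at the other standard state comes to a barrier of 39.6 kcal/mol at ωB97M-V/def2-TZVP//B3LYP-D3(BJ)/def2-SVP in the gas phase, in free energy (harmonic, 1 M), above the reactant at its lowest located minimum. With low modes after Grimme the step has a barrier of 39.6 kcal/mol at ωB97M-V/def2-TZVP//B3LYP-D3(BJ)/def2-SVP in the gas phase, in free energy (low modes after Grimme, 1 M), above the reactant at its lowest located minimum.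

Where does the step lead? The path ends with a reaction energy of 18.6 kcal/mol at B3LYP-D3(BJ)/def2-SVP in the gas phase, in electronic energy, between the minima at the two ends of the path. The path also has a reaction energy of 14.9 kcal/mol at ωB97M-V/def2-TZVP//B3LYP-D3(BJ)/def2-SVP in the gas phase, in electronic energy, between the minima at the two ends of the path.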